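Bonds to make and break in `O=C[C:1]([O:5][CH:4]=O)=[CH2:7]>>O=C[C:1](=[O:5])[CH2:7][CH:4]=O`: make C4-C7, break C4-O5. Sorted by what happens to the bonds, this step stands with steps that start from one molecule, from a public data set, recomputed at one level, in which likewise a carbon-carbon bond forms, a carbon-oxygen bond breaks, a carbon-oxygen single bond becomes a double bond and a carbon-carbon double bond becomes a single bond. In the steps of one class the same bonds change and the same ones share an atom; the members have at most 10 non-hydrogen atoms.

Start with the reactant, `[CH2:7]=[C:1](C=O)[O:5][CH:4]=O`: one open-chain molecule, four carbons and three oxygens. C1 is an alkene carbon with three partners: the terminal methylene C7 through the double bond, an aldehyde group through a single bond, and O5 through a single bond. O5 is the ester oxygen of a formate and links C1 to C4. C4 is the formyl carbon of that ester, bearing one hydrogen and a carbonyl oxygen. C7 bears two hydrogens, and C1 is its only heavy-atom neighbour.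

Four bonds change among these atoms. C4-C7 forms, joining the formyl carbon to the methylene end. C4-O5 breaks, cutting the ester link. C1-O5 rises to a double bond, and C1-C7 drops to a single bond. At the saddle point, the reacting atoms C1, O5, C4 and C7 form a ring of four atoms.

New in the product, `O=[CH:4][CH2:7][C:1](=[O:5])C=O`: C1 is now a ketone carbon with O5 as its carbonyl oxygen, still beside the aldehyde group, C7 is a methylene linking C1 and C4, and C4 is an aldehyde carbon.

Both barriers count from the minimum at the reactant end of the path, at B3LYP-D3(BJ)/def2-SVP, with geometries and harmonic frequencies of that level, as an ideal gas at 298.15 K and 1 atm; in this class one molecule passes through the saddle point. To the electronic barrier are added the changes in zero-point energy and thermal enthalpy and the entropy term, which is minus the temperature times the change in entropy. This step's barrier goes from 46.8 kcal/mol in electronic energy to 45.6 kcal/mol in free energy: by -1.2 kcal/mol. Among 79 steps of this class the correction runs from -3.5 kcal/mol to -0.3 kcal/mol in four cases of five, with -1.8 kcal/mol as its median; the step told here lies inside that range. To estimate a further step of this class, take 1.8 kcal/mol off its electronic barrier and expect to be within 1.7 kcal/mol, as for at least four in five counted steps. Checked on this step itself: 45.0 kcal/mol from the rule, 45.6 kcal/mol from the calculation, a distance of 0.6 kcal/mol, inside the margin.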